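`Br[C:7]([CH:5]=[CH2:8])=[CH2:2].c1coc([CH:4]=[O:3])n1`

Bromine sits on C7 of the diene `[CH2:8]=[CH:5][C:7](=[CH2:2])Br`, an inner carbon bonded directly to the methylene end C2, while the other inner carbon, C5, bears a hydrogen and joins the methylene end C8. The partner is an aldehyde, and its carbonyl carbon C4 carries one hydrogen, the doubly bonded O3 and the group that this discussion is about. In the oxazol-2-yl member the aldehyde is `O=Cc1ncco1`, and the whole change as drawn is `Br[C:7]([CH:5]=[CH2:8])=[CH2:2].c1coc([CH:4]=[O:3])n1>>Br[C:7]1=[CH:5][CH2:8][C@@H:4](c2ncco2)[O:3][CH2:2]1`.

In every member two new bonds form, C8-C4 and C2-O3, and the reacting atoms C8, C5, C7, C2, O3 and C4 make up a ring of six atoms at the transition state. As drawn, C7-C2, C8-C5 and C4-O3 each drop to a single bond, and C5-C7 rises to a double bond. The product is a six-membered ring holding one oxygen, with bromine still on C7 and the varied group on C4, next to O3.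

The group on C4 is the one thing that varies. It stands directly on a carbon that takes up a new bond, and its attached atom lies two bonds from O3. The bromine on C7 and the rest of the diene stay the same throughout. In the oxazol-2-yl group, C4 is attached to a carbon of an unsaturated five-membered ring, and that carbon lies between the ring oxygen and the ring nitrogen. In `[O:3]=[CH:4]C1OCCO1`, the 1,3-dioxolan-2-yl member, C4 is again attached to a carbon of a five-membered ring, here a saturated one, and that carbon lies between two oxygen atoms. In `CC(=O)OC[CH:4]=[O:3]`, the acetoxymethyl member, C4 bears a methylene carbon joined to the single-bonded oxygen of an ester. In `[O:3]=[CH:4]C(F)F`, the difluoromethyl member, C4 bears a carbon with two fluorine atoms and one hydrogen.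

The drawings therefore divide the members into two pairs, two with a five-membered ring and two with an open chain. In all four the atom attached to C4 is carbon. A count of the heteroatoms on that carbon gives a different division: two in the oxazol-2-yl, 1,3-dioxolan-2-yl and difluoromethyl groups, one in the acetoxymethyl group.

How high is the barrier for each member, and which other quantity changes along with it? For the energies that now enter, here the level is ωB97M-V/def2-TZVP//B3LYP-D3(BJ)/def2-SVP in the gas phase, energies are told in electronic energy and a barrier is measured from the separated molecules, save where something else is named. The members are compared by their exo transition states, and the endo ones are left out. The calculation ranks the members, in rising order of the barrier in electronic energy above the separated molecules at ωB97M-V/def2-TZVP//B3LYP-D3(BJ)/def2-SVP in the gas phase: the 1,3-dioxolan-2-yl member, 20.9 kcal/mol, and the difluoromethyl member, 21.3 kcal/mol, about the same; the oxazol-2-yl member, 25.5 kcal/mol, and the acetoxymethyl member, 26.1 kcal/mol, about the same. The spread amounts to a range of 5.2 kcal/mol between the lowest and the highest value of the barrier in electronic energy above the separated molecules at ωB97M-V/def2-TZVP//B3LYP-D3(BJ)/def2-SVP in the gas phase in the series. Beside it stands a range of 5.5 kcal/mol between the lowest and the highest value of the barrier in electronic energy above the separated molecules at B3LYP-D3(BJ)/def2-SVP in the gas phase in the series.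

The second quantity is the energy of the whole change, and the calculation orders it, in rising order of the reaction energy in electronic energy between the separate, relaxed molecules of the two sides at ωB97M-V/def2-TZVP//B3LYP-D3(BJ)/def2-SVP in the gas phase: the difluoromethyl member, -34.6 kcal/mol; the 1,3-dioxolan-2-yl member, -33.4 kcal/mol; the oxazol-2-yl member, -29.2 kcal/mol, and the acetoxymethyl member, -28.9 kcal/mol, about the same. Does the reaction energy go along with the barrier here?

Among the four members, in every pair that differs in both, the lower barrier in electronic energy above the separated molecules at ωB97M-V/def2-TZVP//B3LYP-D3(BJ)/def2-SVP in the gas phase goes with the lower reaction energy between the separate, relaxed molecules of the two sides.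

The two forming bonds come next. Two measures describe them, the distance at the transition state and the bond order; by bond order is meant the Wiberg bond order in the IAO basis, at B3LYP-D3(BJ)/def2-SVP. The optimised structures of the two ring-bearing members show C8-C4 measuring 2.23 Å at the transition state of the oxazol-2-yl member and C8-C4 measuring 2.07 Å at the transition state of the 1,3-dioxolan-2-yl member. Those of the two open-chain members show C8-C4 measuring 2.05 Å at the transition state of the acetoxymethyl member and C8-C4 measuring 2.09 Å at the transition state of the difluoromethyl member. At the other forming bond, C2-O3, the calculation arranges the distances, in rising order of the length of C2-O3 at the transition state: the oxazol-2-yl member, 1.89 Å; the acetoxymethyl member, 2.02 Å, and the 1,3-dioxolan-2-yl member, 2.03 Å, and the difluoromethyl member, 2.05 Å, about the same. Does the C8-C4 distance at the transition state go along with the barrier?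

Among the four members, in two of the three pairs that differ in both, the lower barrier in electronic energy above the separated molecules at ωB97M-V/def2-TZVP//B3LYP-D3(BJ)/def2-SVP in the gas phase goes with the shorter C8-C4 distance at the transition state, in the other one with the longer: the two do not go one way together; in one further pair the barrier differs though that distance does not.

The next measure is the progress in bond order. For the ring-bearing pair, on average the two forming bonds stand at 42% of their change in bond order at the transition state of the oxazol-2-yl member, and on average the two forming bonds stand at 40% of their change in bond order at the transition state of the 1,3-dioxolan-2-yl member. For the open-chain pair, on average the two forming bonds stand at 43% of their change in bond order at the transition state of the acetoxymethyl member, and on average the two forming bonds stand at 39% of their change in bond order at the transition state of the difluoromethyl member.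

How evenly do the two bonds change? The calculation assigns a synchronicity of 0.89 at the transition state of the oxazol-2-yl member and a synchronicity of 0.90 at the transition state of the 1,3-dioxolan-2-yl member. The open-chain pair has a synchronicity of 0.88 at the transition state of the acetoxymethyl member and a synchronicity of 0.89 at the transition state of the difluoromethyl member.

Where, finally, does each transition state stand on the path? The transition state of the difluoromethyl member is early. For the three others, the transition state of the acetoxymethyl member is central, the transition state of the 1,3-dioxolan-2-yl member is central, and the transition state of the oxazol-2-yl member is central.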